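`CC(C)[C:5](C(C)C)=[C:9]=O.[CH:7]#[CH:6]`

Two isopropyl groups sit on C5, one end of the ketene's carbon-carbon double bond; the other end, C9, bears a doubly bonded oxygen, and the two carbons of ethyne, C6 and C7, bear one hydrogen each: `CC(C)[C:5](C(C)C)=[C:9]=O.[CH:7]#[CH:6]>>CC(C)[C:5]1(C(C)C)[C:9](=O)[CH:7]=[CH:6]1`. The step drawn here, read from left to right, is a [2+2] cycloaddition of a ketene with an alkyne to a cyclobutenone.

The ketene is a chain of three atoms, C5, C9 and oxygen, joined by two double bonds. C5 carries its two isopropyl groups through their branching carbons, each of which bears two methyl groups and one hydrogen. These groups stand on the reacting carbon itself, and their own bonds stay as drawn. Ethyne has a triple bond between C7 and C6 and bears nothing beyond its two hydrogens.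

Two new bonds form, C5-C6 and C9-C7, so each ketene carbon gains one ethyne carbon as a partner: C5 pairs with C6, and C9 pairs with C7. C5-C9 drops to a single bond, and the triple bond C7-C6 drops to a double bond. The carbon-oxygen double bond appears on both sides of the arrow, and both hydrogens stay on their carbons. All atoms of the two molecules end up in one product.

What is new in `CC(C)[C:5]1(C(C)C)[CH:6]=[CH:7][C:9]1=O` is a ring of four carbons. C5 now bears two isopropyl groups, C9 and C6, and has no hydrogen. C9 is a ring ketone carbon, and C7 and C6 are the ring's alkene carbons, each with its hydrogen.

Both barriers are electronic energies in the gas phase, counted from the separated molecules, on geometries from B3LYP-D3(BJ)/def2-SVP. 25.3 kcal/mol at B3LYP-D3(BJ)/def2-SVP, 33.6 kcal/mol at ωB97M-V/def2-TZVP: this step's barrier moves by +8.3 kcal/mol between the two. The class's own record, 51 steps computed alike: a median move of +6.7 kcal/mol, eight of ten from +5.7 kcal/mol to +7.8 kcal/mol: this step lies over the upper end of that span. The barrier at B3LYP-D3(BJ)/def2-SVP with the class's median added came within 1.1 kcal/mol of the barrier at ωB97M-V/def2-TZVP in eight of ten or more of these steps: allow for as much on a next step of the class. For this step the sum is 32.0 kcal/mol and the barrier at ωB97M-V/def2-TZVP 33.6 kcal/mol: 1.6 kcal/mol apart, outside the allowance; taken as it is, the barrier at B3LYP-D3(BJ)/def2-SVP misses that at ωB97M-V/def2-TZVP by 8.3 kcal/mol; this step is one of the 51 steps counted.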